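Start with the atoms that react. In `[CH:2]#[N+:3][NH-:7]`, C2 carries one hydrogen and is joined by a triple bond to N3. N3 bears the formal positive charge, carries no hydrogen and is bonded to C2 and N7. N7 carries one hydrogen and the formal negative charge. In `C[C:9]#[C:8]c1ccco1`, C9 and C8 are the two ends of a triple bond. A methyl group sits on C9. A furan ring sits on C8, attached through the ring carbon next to the ring oxygen.

The product as drawn is `C[c:9]1[cH:2][n:3][nH:7][c:8]1-c1ccco1`. The new ring in this product has five atoms. N3 and N7 stand side by side in it, and N7 keeps its hydrogen. C9 with its methyl group and C8 with the furan ring are neighbours there, while C2 keeps its hydrogen and lies between C9 and N3.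

Two bonds form to close that ring, C2-C9 and N7-C8. C2 and N7 are the ends of the chain of three atoms, and C9 and C8 are the ends of the triple bond. The furan ring stays as drawn on both sides of the arrow, and so does the methyl group. The step drawn here, read from left to right, is a 1,3-dipolar cycloaddition of a nitrile imine to an alkyne.

The path runs in one stage. Where along the stretch of changing bonds does the transition state lie? The calculation finds that the transition state comes at 21% of the stretch of the path in which the bonds change.

Bond orders are Wiberg bond orders in the IAO basis and charges are IAO charges. How far have C2-C9 and N7-C8 come in bond order at the transition state? The two forming bonds have made 16% of their change in bond order at the transition state, on average: by that measure (under 40% early, over 60% late) it is early; where it lies on the way, in per cent of the stretch, is another measure.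

The setting, unless another is named: electronic energy, B3LYP-D3(BJ)/def2-SVP, the gas phase, with a barrier measured from the complex of the two partners. How high does the transition state stand? The calculation gives a barrier of 15.2 kcal/mol above the complex of the two partners, in electronic energy at B3LYP-D3(BJ)/def2-SVP in the gas phase. Beside it stands a barrier of 15.6 kcal/mol above the complex of the two partners, in electronic energy at ωB97M-V/def2-TZVP//B3LYP-D3(BJ)/def2-SVP in the gas phase.

Now follow the path from the reactant end. The atoms to look at are C2 and C9 on one side, N7 and C8 on the other. In the calculation, once 25% of the stretch of the path in which the bonds change lies behind, the electronic energy at B3LYP-D3(BJ)/def2-SVP in the gas phase has come to 15.0 kcal/mol above the complex of the two partners; C2-C9 measures 2.28 Å (bond order 0.28), N7-C8 measures 2.39 Å (0.22).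

C2-C9 and N7-C8 remain the bonds to look at. On the computed path, once 77% of that stretch lies behind, the energy has come to -47.3 kcal/mol; C2-C9 measures 1.55 Å (bond order 1.09), N7-C8 measures 1.82 Å (0.87). At 77% of that stretch the path is not yet at its end: the energy there lies 53.5 kcal/mol above the minimum at the product end of the path. The calculation gives a reaction energy that comes to -100.8 kcal/mol between the minima at the two ends of the path, in electronic energy at B3LYP-D3(BJ)/def2-SVP in the gas phase.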